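All the forecaster could see was the drawn step and the list of bonds that change: `COC(=O)[C@@H]1C[C@@H:8]2[C:7](C(=O)OC)=[CH:6][C@H:9]1[C:3](=O)[O:4]2>>COC(=O)[C@@H]1C[CH:8]=[C:7](C(=O)OC)[CH:6]=[CH:9]1.O=[C:3]=[O:4]`. It saw no number from the calculation. As drawn, from left to right, this step is a retro-Diels-Alder loss of carbon dioxide from the bicyclic adduct of a 2-pyrone and an alkene.

The drawing alone gives a good deal. The reactant is built on a six-membered carbon ring that carries two ester groups. A lactone bridge runs from C9 through the carbonyl carbon C3 and the oxygen O4 to C8. C7 bears one ester group, and the other sits on the ring carbon between C9 and the methylene group. The ring double bond lies between C6 and C7. Two bonds break, C8-O4 and C9-C3, and the bridge leaves as carbon dioxide. In the drawn product C6-C7 drops to a single bond, while C7-C8 and C9-C6 each rise to a double bond. O4-C3 rises to a double bond in carbon dioxide. The methylene group and the carbon with the second ester group keep their drawn bonds. Three questions stood open: how high the barrier is, how long the two breaking bonds are at the transition state, and where that transition state lies on the path.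

The forecaster reasoned that the loss of very stable carbon dioxide and the opening of the bicyclic frame should push the step along. It thought that ordinary single bonds still had to break, and it reasoned that only a conjugated diene would form in return. The forecaster judged the barrier by weighing those points against each other. The forecaster mistakenly took a carbon-carbon bond to be stiffer than a carbon-oxygen bond, which is usually at least as stiff, and reasoned that the carbon-carbon bond would need a greater stretch before its bonding weakened as much. It expected C9-C3 to be the longer of the two breaking bonds at the transition state. The forecaster concluded that the transition state would be central, with both bonds lengthened and neither gone.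

Now the geometry. In the calculation, the carbon-carbon bond of the bridge shows a C9-C3 distance of 1.53 Å at the reactant end of the path and a C9-C3 distance of 1.82 Å at the transition state. The forecast of 2.25 Å for C9-C3 came out 0.43 Å too long. The oxygen side of the bridge shows a C8-O4 distance of 1.45 Å at the reactant end of the path and a C8-O4 distance of 2.16 Å at the transition state. The forecast of 2.05 Å for C8-O4 came out 0.11 Å too short, which counts as a hit. The guess that C9-C3 would be the longer of the two breaking bonds at the transition state did not hold.

How far have the bonds come at that point? On the measure used from here on, bond orders are Wiberg bond orders in the IAO basis and charges are IAO charges, at B3LYP-D3(BJ)/def2-SVP. The calculation finds a bond order of 0.55 for C9-C3 at the transition state and a bond order of 0.27 for C8-O4. Around the ring, the optimised structure has a bond order of 1.30 for C9-C6, a bond order of 1.37 for C7-C8 and a bond order of 1.39 for C6-C7. In the departing bridge it has a bond order of 1.52 for O4-C3. C9-C3 has made 40% of its change in bond order, and C8-O4 has made 70% of its change in bond order. On average the two breaking bonds stand at 55% of their change in bond order. The blind forecast that the transition state would be central holds: this is a central transition state. Along the path the bonds change in one stage. At the transition state, C8-O4 is further along than C9-C3.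

That leaves the energy of the step. Barriers are counted from the minimum at the reactant end of the path; unless something else is named they are given in electronic energy, in the gas phase, at M06-2X/def2-TZVP//B3LYP-D3(BJ)/def2-SVP. For the step as a whole, the calculation gives a reaction energy in electronic energy between the minima at the two ends of the path at M06-2X/def2-TZVP//B3LYP-D3(BJ)/def2-SVP in the gas phase that comes to -6.4 kcal/mol. The climb to the transition state comes out as a 37.9 kcal/mol barrier in electronic energy above the minimum at the reactant end of the path at M06-2X/def2-TZVP//B3LYP-D3(BJ)/def2-SVP in the gas phase. The blind forecast of 30.0 kcal/mol for the barrier in electronic energy above the minimum at the reactant end of the path at M06-2X/def2-TZVP//B3LYP-D3(BJ)/def2-SVP in the gas phase came out 7.9 kcal/mol too low.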